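Groups on and next to the reacting atoms, straight from the drawing `Fc1cccc([C@@H:1]2[CH:6]=[C:4](C(F)(F)F)[O:3]2)c1>>Fc1cccc(/[CH:1]=[CH:6]/[C:4](C(F)(F)F)=[O:3])c1`: C4 carries the trifluoromethyl group, C1 carries one hydrogen and a phenyl ring with fluorine meta to the point of attachment, and C6, between those two carbons, carries one hydrogen. As drawn, from left to right, this step is a four-electron ring opening of a 2H-oxete.

The reactant is a neutral molecule built on a four-membered ring of three carbons and one oxygen. Going round it from the oxygen gives O3, C1, C6, C4 and back to O3, with the drawn double bond between C4 and C6. C1 is the saturated ring carbon and the one stereocentre of the molecule; O3 links it to C4, an alkene carbon. The product is an open-chain isomer of the reactant, a trifluoromethyl ketone with an aryl-substituted alkene on the carbonyl carbon. As for the bonds, O3-C1 breaks, and this is the one bond drawn as lost; no new pair of atoms becomes bonded. O3-C4 rises to a double bond, the carbonyl of the product, and O3 ends up with C4 as its single partner. C6-C1 rises to a double bond, drawn E. C4-C6 drops to a single bond. C1 is an alkene carbon in the product, which has no stereocentre.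

The level is B3LYP-D3(BJ)/def2-SVP throughout, and the kind of energy is electronic; every structure stays as optimised in the gas phase; a solvent model changes the energy alone; every barrier is taken from the reactant at its lowest located minimum. This step's barrier is 15.8 kcal/mol in the gas phase and 14.6 kcal/mol in a conductor-like polarizable continuum model of toluene; that makes a shift of -1.2 kcal/mol. In the class as counted, 318 steps, the median of the shifts is -0.9 kcal/mol, and -1.3 kcal/mol to -0.4 kcal/mol is the span of eight in ten; this step belongs to those counted and lies within that span. Where a further step of this class comes in, take 0.9 kcal/mol off the value in the gas phase, and the result estimates that step's barrier in the conductor-like model of toluene, the margin being 0.5 kcal/mol (so far does the span reach from its median); the margin takes up the spread of the shift: how near a continuum model comes to a real solvent is another matter; more than half of the median shift is margin here (0.5 kcal/mol of 0.9 kcal/mol): the direction carries to a further step, the size much less so. For the step at hand, 15.8 kcal/mol less 0.9 kcal/mol gives 14.9 kcal/mol; the calculation in the conductor-like model of toluene gives 14.6 kcal/mol, and that leaves 0.3 kcal/mol, inside the margin; had nothing been taken off, 1.2 kcal/mol would lie between the two.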